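In the reactant `n1ncc2[C@]3([N:6](CCN3C(c2c1)=O)CCC[CH2:9][Br:8])c1ccccc1`, N6 has three carbon neighbours: a ring methylene group, the ring carbon bearing the phenyl group, and the end of a four-carbon chain. N6 carries no formal charge. C9 is the terminal methylene group of that chain, with one carbon neighbour, two hydrogens and Br8. Three methylene groups lie between N6 and C9. The reaction as drawn is `C(C[CH2:9][Br:8])C[N:6]1[C@]2(N(CC1)C(c1c2cnnc1)=O)c1ccccc1>>c12cnncc1[C@]1(c3ccccc3)N(CC[N+:6]31CCC[CH2:9]3)C2=O.[Br-:8]`. This is a cyclisation in which an amine expels bromide from its own chain. Two bonds change: N6-C9 forms and C9-Br8 breaks. The cation on the product side contains a new five-membered ring. Its formal positive charge stands on N6, and the bromide ion is a separate species.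

These drawings leave several questions open. How long are N6-C9 and C9-Br8 in the transition structure? What bond orders do they have there? What is the barrier, and where does the step stand in energy on the product side?

A neural network potential named OrbMol v2 yielded the energies and structures. For the bonds, bond orders are of Wiberg's kind, by GFN2-xTB. The optimised reactant has C9-Br8 measuring 1.95 Å at the start of the path. The saddle point shows an N6-C9 separation of 1.94 Å and C9-Br8 at 2.52 Å at the saddle. Its two reacting bonds carry an N6-C9 bond order of 0.37 and a C9-Br8 bond order of 0.52. The optimised product has N6-C9 of length 1.51 Å at the product end of the path.

Now the energies. Here, gas-phase free energy (Grimme's treatment of low modes, at 298 K and 1 atm) is meant, measured from the starting minimum, if nothing else is said. The calculation assigns the step a 33.6 kcal/mol barrier. Its energy balance is a reaction energy of 12.1 kcal/mol, from one end of the path to the other, where the products stay together as an ion pair. The path was traced from one starting conformer. The potential imitates ωB97M-V in def2-TZVPD. The uphill reaction energy belongs to the gas phase. A polar solvent stabilises the ammonium and bromide ions, and there such a ring closure runs downhill.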